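A: Read the drawing first: `Fc1c(F)c(F)c([C@@:6]2([N+:5](=[O:7])[O-:9])CC[CH2:8]2)c(F)c1F>>[O:7]=[N:5][OH:9].Fc1c(F)c(F)c([C:6]2=[CH:8]CC2)c(F)c1F`. The reactant holds a four-membered carbon ring. One ring carbon, C6, bears the nitro group through N5 and also a phenyl ring with five fluorines. Its neighbour C8 bears H8.

B: And the oxygens?

A: O7 and O9 both sit on N5. C6-N5 breaks, H8-C8 breaks, H8-O9 forms, and C8-C6 rises to a double bond. The step drawn here, read from left to right, is a five-centre loss of nitrous acid from a nitroalkane.

B: Do all of these bonds move in step, or does C6-N5 run ahead of the hydrogen's move? And how far has each come at the transition state?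

A: Bond orders are Wiberg bond orders in the IAO basis and charges are IAO charges, at B3LYP-D3(BJ)/def2-SVP. The reactant end has C6-N5 measuring 1.54 Å at the reactant end of the path and H8-C8 measuring 1.10 Å. The optimised transition state has H8-O9 at 1.30 Å and H8-C8 at 1.33 Å and C6-N5 at 2.36 Å at the transition state.

B: How far is that in bond order?

A: C6-N5 has made 81% of its change in bond order. H8-C8 has made 54% of its change in bond order, and H8-O9 has made 49% of its change in bond order. Along the path H8-C8 lags behind C6-N5, while along the path H8-C8 and H8-O9 change together.

B: Where does that put the structure between the two ends?

A: This is a late transition state. The path runs in one stage, with a synchronicity of 0.84 at the transition state.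

B: N5 is drawn with a formal positive charge. What does the calculation give for it along the way?

A: N5 goes from 0.55 e on N5 at the reactant end of the path to 0.26 e on N5 at the transition state. For the migrating hydrogen, the values are 0.15 e on H8 at the reactant end of the path and 0.28 e on H8 at the transition state.

B: How high is the step, and where does it end?

A: What follows is electronic energy at ωB97M-V/def2-TZVP on geometries from B3LYP-D3(BJ)/def2-SVP in the gas phase, with each barrier counted from the reactant at its lowest located minimum, wherever nothing else is named. The step costs a barrier of 46.5 kcal/mol in electronic energy above the reactant at its lowest located minimum at ωB97M-V/def2-TZVP//B3LYP-D3(BJ)/def2-SVP in the gas phase. Its end point comes with a 19.3 kcal/mol reaction energy in electronic energy between the separate, relaxed molecules of the two sides at ωB97M-V/def2-TZVP//B3LYP-D3(BJ)/def2-SVP in the gas phase.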